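What the forecaster could see was the two drawn molecules, the bonds that change, and the method to be used; what it could not see was any energy or any distance from the calculation. The drawing is `O=[C:1]=[CH2:9].NC[CH2:4][NH2:8]>>O=[CH:1][CH3:9].[H]/[N:8]=[CH:4]\CN`. To fix names, partner A is `NC[CH2:4][NH2:8]`, which bears H8, C4, H4 and N8, and partner B is `[CH2:9]=[C:1]=O`, which bears C1 and C9. Two hydrogens leave partner A and end up on partner B. H8 starts on N8 and finishes on C9, the methylene end. H4 starts on C4 and finishes on C1, the carbon that carries the oxygen. C4-H4 and N8-H8 break, C1-H4 and C9-H8 form, C1-C9 drops to a single bond, and C4-N8 rises to a double bond. The products are `CC=O` and `[H]/N=C\CN`.

The forecaster pictured both hydrogens moving through one cyclic arrangement of the reacting atoms. It reasoned that H8 would travel as a proton to the methylene carbon and that H4 would travel as a hydride to the carbon next to oxygen. The forecaster thought the lone pair on N8 should help push H4 out, and that the nitrogen should let go of H8 more readily as the new double bond grows. The forecaster judged the ring to be a comfortable size, so that both transfers could keep pace with each other. Against this, the forecaster argued that breaking two bonds and bending the cumulated unit should still cost energy, and it guessed its barrier from what transfers of this kind would typically need. For H8 it expected a position somewhat past the midpoint toward carbon, with the proton transfer trailing the hydride transfer only slightly. The forecaster concluded that the transition state should look balanced between the two ends.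

Now the calculation, starting with geometry. At the saddle point the reacting atoms form a ring of six atoms, and the path runs in one stage. The N-H bond of partner A starts with N8-H8 at 1.02 Å at the reactant end of the path, and the optimised saddle point has N8-H8 at 1.90 Å at the transition state. On that distance, the forecast of 1.25 Å for N8-H8 came out 0.65 Å too short. The same hydrogen is found with C9-H8 at 1.14 Å, against C9-H8 at 1.11 Å at the product end of the path. The blind forecast of 1.45 Å for C9-H8 at the transition state came out 0.31 Å too long. The other hydrogen sits with C4-H4 at 1.20 Å and C1-H4 at 1.86 Å.

How far has each bond come? For what follows, charges are IAO charges and bond orders are Wiberg bond orders in the IAO basis, at B3LYP-D3(BJ)/def2-SVP. For H8, N8-H8 has covered 88% of the way to its product bond order at the transition state and C9-H8 has covered 90% of the way to its product bond order. For H4, C4-H4 has covered 22% of the way to its product bond order and C1-H4 has covered 16% of the way to its product bond order. As to sequence, along the path N8-H8 changes before C4-H4, and along the path C1-H4 lags behind C9-H8. The forecaster's guess that the transfers would keep pace, with H8 trailing only slightly, does not hold: H8 is far ahead of H4. Over the whole set, on average the four forming and breaking bonds stand at 54% of their change in bond order at the transition state. Regarding the look of the saddle point, the blind forecast that the transition state would be central holds: the transition state is central.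

That leaves the energies, and for these the level is ωB97M-V/def2-TZVP//B3LYP-D3(BJ)/def2-SVP in the gas phase and the energies are given in electronic energy, unless something else is named; a barrier is counted from the complex of the two partners. From one end of the path to the other the computed change is a -7.3 kcal/mol reaction energy in electronic energy between the minima at the two ends of the path at ωB97M-V/def2-TZVP//B3LYP-D3(BJ)/def2-SVP in the gas phase. The climb comes out as a barrier in electronic energy above the complex of the two partners at ωB97M-V/def2-TZVP//B3LYP-D3(BJ)/def2-SVP in the gas phase that comes to 59.5 kcal/mol. Set against this number, the blind forecast of 32.0 kcal/mol for the barrier in electronic energy above the complex of the two partners at ωB97M-V/def2-TZVP//B3LYP-D3(BJ)/def2-SVP in the gas phase came out 27.5 kcal/mol too low.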